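I read the drawing before anything else: `[H]/N=[C:6](\N)[CH:3](C(N)C=C)[NH2:9]>>C=CC(N)[C-:3]=[NH2+:9].[H]/N=[CH:6]\N`. I start with the neighbours of the reacting atoms. C6 carries an imine nitrogen and an amino nitrogen, and its third neighbour is C3. C3 has four neighbours: C6, H3, the amino nitrogen N9 and a chain carbon. That chain carbon bears a second amino group and a vinyl group. I commit to this reading, and I go on to the right-hand side.

One fragment is `[H]/N=[CH:6]\N`. C6 sits in it with its two nitrogens and with H3 in the place of C3. The other fragment is `C=CC(N)[C-:3]=[NH2+:9]`. C3 sits in it with two neighbours, N9 and the chain carbon, and it is drawn with a negative charge, with a positive charge on N9. So I count the changes. Two bonds break, C3-C6 and C3-H3. One bond forms, C6-H3. C3-N9 rises to a double bond in the drawing. The vinyl group and the second amino group appear unchanged on the right, so I set them aside.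

Before any number, I put down what a blind forecast expected from these structures. The forecaster pictured a hydride-like shift of H3 from C3 to the amidine carbon C6, coupled to scission of C3-C6. It reasoned that the reverse would be a carbene inserting into a carbon-hydrogen bond. The forecaster argued that such an insertion would be essentially barrierless. It reasoned that a carbene and a closed-shell amidine would lie far above the intact reactant. It concluded that the forward barrier should be close to the whole reaction energy, and that the transition state should sit very close to the products. The forecaster judged that the barrier would reflect the cost of making an aminocarbene from a saturated carbon. It reasoned that H3 could leave C3 only once C3 had begun to build its lone pair. It expected C3-C6 to stretch first and H3 to follow. It expected one concerted sweep through a single transition state, with no intermediate.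

Now I walk the path, and I fix my terms. Unless something else is named, an energy here is an electronic energy at B3LYP-D3(BJ)/def2-SVP in the gas phase, and a barrier is counted from the minimum at the reactant end of the path. By bond order is meant the Wiberg bond order in the IAO basis, by charge the IAO charge.

I have three bonds to watch: C6-H3, C3-H3 and C3-C6. Where do they stand on the climb? At 23% of the stretch of the path in which the bonds change the electronic energy at B3LYP-D3(BJ)/def2-SVP in the gas phase is 48.5 kcal/mol above the minimum at the reactant end of the path, with C6-H3 at 2.17 Å (bond order 0.01), C3-H3 at 1.09 Å (0.93), C3-C6 at 2.17 Å (0.62).

Next I want the top of the climb. Where on the path is it? The transition state lies at 46% of the stretch of the path in which the bonds change. How high is it? The calculation gives a 72.9 kcal/mol barrier in electronic energy above the minimum at the reactant end of the path at B3LYP-D3(BJ)/def2-SVP in the gas phase. Beside it I set a 79.6 kcal/mol barrier in electronic energy above the minimum at the reactant end of the path at ωB97M-V/def2-TZVP//B3LYP-D3(BJ)/def2-SVP in the gas phase. The blind forecast of 70.0 kcal/mol for the barrier in electronic energy above the minimum at the reactant end of the path at B3LYP-D3(BJ)/def2-SVP in the gas phase lies 2.9 kcal/mol under the calculated value. On the place of the saddle point, the blind forecast that the transition state would be late does not hold: judged by how far the bond changes have come, the transition state is central.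

Do the bonds change together or one after the other? I take each bond in turn. C3-C6 reaches half of its change at 40% of the stretch of the path in which the bonds change. C6-H3 reaches half of its change at 51% of that stretch. C3-H3 reaches half of its change at 51% of that stretch. I go back to the top for one check. At the transition state, C3-C6 is further along than C6-H3, and at the transition state, C3-C6 is further along than C3-H3. As to the sequence, the blind forecast that C3-C6 would change before C6-H3 along the path has the numbers leaning in its favour: they put C3-C6 ahead, though not by enough on every measure for a firm call. For the shape of the path, the forecast that the path would run in one stage holds: along the path the bonds change in one stage.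

One stop remains. Past the top, I read the same three bonds again. At 51% of the stretch of the path in which the bonds change the electronic energy at B3LYP-D3(BJ)/def2-SVP in the gas phase is 71.6 kcal/mol above the minimum at the reactant end of the path, with C6-H3 at 1.33 Å (bond order 0.43), C3-H3 at 1.28 Å (0.48), C3-C6 at 2.32 Å (0.30). At 51% of that stretch the path is not yet at its end: the energy there lies 20.6 kcal/mol above the minimum at the product end of the path. The calculation puts down a reaction energy in electronic energy between the minima at the two ends of the path at B3LYP-D3(BJ)/def2-SVP in the gas phase that comes to 51.0 kcal/mol. At this level, the forward barrier lies further above the reaction energy than the forecaster expected, and the guess of an essentially barrierless reverse insertion does not hold.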